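`[H]/N=[C:8]1/[N:11]=[N:7]C[N:9]1C>>C[N:9]1C[N:7]1[N:11]=[C:8]=N` is the first reaction and `CCn1c[n:3][cH:10]c1>>CCn1c[c-:10][nH:3][cH+]1` is the second reaction. Carried from electronic energy all the way to free energy, do the two barriers stay in the same order and at the same distance from each other?

Structures next, atom by atom, for redoing this later from the drawings alone.

The first reaction starts from `[H]/N=[C:8]1/[N:11]=[N:7]C[N:9]1C`. It is a five-membered ring with three nitrogens and two carbons in it. Going round the ring: C8, N11, N7, an unlabelled methylene carbon, N9, and back to C8. C8 carries a double bond out of the ring to an imine nitrogen, and that nitrogen holds the one hydrogen that is drawn explicitly. N11 and N7 are joined by a double bond inside the ring. N9 bears a methyl group and has single bonds to C8 and to the methylene carbon. No atom carries a formal charge.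

Now what changes. N9-C8 breaks, which opens the five-membered ring. N9-N7 forms. N9 and N7 were both already attached to the methylene carbon, and these three atoms now make a three-membered ring. N11-N7 drops to a single bond. C8-N11 rises to a double bond. The product is `C[N:9]1C[N:7]1[N:11]=[C:8]=N`: a three-membered ring of two nitrogens and one carbon, the methyl group on N9, and on N7 a chain that runs N11, C8, terminal nitrogen, with two double bonds meeting at C8. The terminal nitrogen is the former imine nitrogen, and its double bond to C8 is drawn on both sides of the arrow. At the transition state the reacting atoms N9, C8, N11 and N7 form a ring of four atoms. New at the end: the three-membered ring and the pair of double bonds sharing one carbon. Gone: the five-membered ring and the nitrogen-nitrogen double bond.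

The second reaction starts from `CCn1c[n:3][cH:10]c1`. This is an imidazole ring, five-membered, two nitrogens and three carbons, with an ethyl group on one nitrogen. N3 is the other nitrogen, the one with no substituent. C10 is bonded to N3 and to the ring carbon that is attached to the ethyl-bearing nitrogen; it is not the carbon between the two nitrogens. H10 is the hydrogen on C10.

Now what changes here. C10-H10 breaks. N3-H10 forms. H10 goes from one ring atom to its direct neighbour, and the connectivity among the heavy atoms is the same on both sides of the arrow. The product is `CCn1c[c-:10][nH:3][cH+]1`: N3 holds the former H10, C10 has no hydrogen and is drawn with a formal negative charge, and the carbon between the two nitrogens is drawn with a formal positive charge. Ring and ethyl group are where they were.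

Side by side. Both start from a five-membered ring containing nitrogen, with an alkyl group on a ring nitrogen, and both drawings have one molecule on each side of the arrow. In the first reaction the ring itself is taken apart and rebuilt in a different size, and the bonds that form and break run between nitrogen and carbon or between two nitrogens. In the second reaction the ring skeleton is untouched and a single hydrogen changes its place. The first reaction's product is drawn free of formal charges; the second reaction's product carries two. The first reaction also has two other bonds that change order in the drawing. The drawings differ in many places at once.

On the point these notes sort by, one or more of the bonds that form or break in the second reaction end at a hydrogen atom, in the first reaction none does; both start from one molecule and end as one.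

Now the energies, with the conventions up front.

All barriers here stand at ωB97M-V/def2-TZVP on geometries from B3LYP-D3(BJ)/def2-SVP in the gas phase; each barrier is counted from the minimum at the reactant end of the path. Temperature 298.15 K; zero-point and thermal terms from the frequencies at B3LYP-D3(BJ)/def2-SVP.

From electronic energy to free energy, the first reaction's barrier in kcal/mol reads 86.9, 84.5 (zero-point energy added), 84.4 (enthalpy), 85.7 (free energy, harmonic, 1 atm), 84.9 (free energy, low modes after Grimme, 1 M).

The second reaction's barrier in kcal/mol: electronic energy 86.4; with zero-point energy 82.2; enthalpy 82.3; free energy (harmonic, 1 atm) 82.3; free energy (low modes after Grimme, 1 M) 82.2.

What does zero-point energy do to each barrier? In the calculation, zero-point energy shifts the second reaction's barrier by -4.2 kcal/mol and the first reaction's by -2.4 kcal/mol; 1.8 kcal/mol lies between the two steps, and the lower one is the second reaction's.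

And the step from enthalpy to free energy? From enthalpy to free energy (harmonic, 1 atm) the first reaction's barrier shifts by +1.3 kcal/mol and the second reaction's by 0.0 kcal/mol; 1.3 kcal/mol lies between the two steps, and the higher one is the first reaction's.

Where do the two zero-point steps sit among other computed reactions of their own sort? -2.4 kcal/mol is the first reaction's zero-point step; the 4,051 computed reactions from one molecule with no hydrogen among the atoms whose bonds form or break have a median of -1.8 kcal/mol, with the first tenth at -3.3 kcal/mol and the last at -0.8 kcal/mol: it lies between the two tenths. Among the 2,900 computed reactions from one molecule with a hydrogen among the atoms whose bonds form or break the zero-point step has a median of -3.7 kcal/mol and its first and last tenth at -5.5 kcal/mol and -2.6 kcal/mol: the second reaction's, -4.2 kcal/mol, lies between these two tenths.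

Next comes the standard state.

A move of the standard state from 1 atm to 1 M changes neither free-energy barrier: one species goes in and one saddle point comes out in each reaction.

Back to the opening question: the two barriers, within 1.0 kcal/mol of each other in electronic energy, lie 2.7 kcal/mol apart in free energy (low modes after Grimme, 1 M), the first reaction's the higher.

As in 81 of 100 pairs of this kind, the reaction with a hydrogen among the atoms whose bonds form or break has the lower zero-point step.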